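`C1CC1[N+:1](=[CH2:7])[O-:8].C[C:5]#[C:4]C`

What happens to the atoms when this nitrone meets this alkyne?

Start with the ring of five atoms in which the bonds change: C7, N1, O8, C4 and C5, in the reaction `C1CC1[N+:1](=[CH2:7])[O-:8].C[C:5]#[C:4]C>>C[C:5]1=[C:4](C)[O:8][N:1](C2CC2)[CH2:7]1`. The step drawn here, read from left to right, is a 1,3-dipolar cycloaddition of a nitrone to an alkyne.

Read the left side atom by atom. N1 carries a three-membered carbon ring, a double bond to the methylene carbon C7 and a single bond to O8. The drawing puts a formal positive charge on N1 and a formal negative charge on O8. In the other partner, C5 and C4 are joined by a triple bond, and each of them carries a methyl group.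

Now read the right side. C7 is bonded to C5 and O8 is bonded to C4, so a ring closes through N1. Two bonds form, C7-C5 and O8-C4. C7-N1 drops to a single bond. C5-C4 is drawn as a double bond there, and C4 and C5 keep their methyl groups. The three-membered ring stays on N1, and neither N1 nor O8 bears a formal charge in the drawn ring.

That is what the drawing tells. The rest needs the calculation. Here the level is B3LYP-D3(BJ)/def2-SVP in the gas phase, energies are told in electronic energy and a barrier is measured from the complex of the two partners, save where something else is named. Charges are IAO charges and bond orders are Wiberg bond orders in the IAO basis.

Follow the two pairs along the path, C7 with C5 and O8 with C4: 2% into the stretch of the path in which the bonds change, the electronic energy at B3LYP-D3(BJ)/def2-SVP in the gas phase stands at 8.5 kcal/mol above the complex of the two partners; C7-C5 is 2.65 Å long (bond order 0.06), O8-C4 is 2.52 Å long (0.05).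

Where does the transition state lie? The transition state lies at 39% of the stretch of the path in which the bonds change.

How high does it stand? The calculation gives a barrier of 18.2 kcal/mol at B3LYP-D3(BJ)/def2-SVP in the gas phase, in electronic energy, above the complex of the two partners. Right beside it stands a barrier of 21.1 kcal/mol at ωB97M-V/def2-TZVP//B3LYP-D3(BJ)/def2-SVP in the gas phase, in electronic energy, above the complex of the two partners.

How far have the two forming bonds come at that point? The two forming bonds have made 32% of their change in bond order at the transition state, on average: by that measure (under 40% early, over 60% late) it is early; where it lies on the way, in per cent of the stretch, is another measure. Along the path the bonds change in one stage.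

Now look once again at C7 and C5, then at O8 and C4: 97% into the stretch of the path in which the bonds change, the electronic energy at B3LYP-D3(BJ)/def2-SVP in the gas phase stands at 27.0 kcal/mol below the complex of the two partners; C7-C5 is 1.54 Å long (bond order 0.96), O8-C4 is 1.50 Å long (0.93).

At 97% of that stretch the path is not yet at its end: the energy there lies 11.7 kcal/mol above the minimum at the product end of the path. The step as drawn carries a -38.7 kcal/mol reaction energy at B3LYP-D3(BJ)/def2-SVP in the gas phase, in electronic energy, between the minima at the two ends of the path.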